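`O=[C:3]([N:8]=[N+:6]=[N-:2])[C:5]1(c2cccc(Cl)c2)CC1>>[N:2]#[N:6].O=[C:3]=[N:8][C:5]1(c2cccc(Cl)c2)CC1`

`COC[C:5]1([C:3](=O)[N:8]=[N+:6]=[N-:2])CC1>>COC[C:5]1([N:8]=[C:3]=O)CC1.[N:6]#[N:2]`

The pair shown is made of two reactions of a single class: each time, from left to right as drawn, a Curtius rearrangement.

The single change between the two structures is the group on C5: a 3-chlorophenyl group in the 3-chlorophenyl member, a methoxymethyl group in the methoxymethyl member. In the 3-chlorophenyl member, a benzene ring is joined to C5 through one ring carbon, with a chlorine atom meta to that junction. In the methoxymethyl member, a methylene carbon is joined to C5 and carries an oxygen atom that ends in a methyl group. On the left-hand side of each reaction stands one molecule, an acyl azide: C5 is a member of a three-membered carbon ring and bears, besides the varied group, the carbonyl carbon C3, and C3 carries the azide chain of N8, N6 and N2. On the right-hand side stand two molecules, an isocyanate and dinitrogen. In the isocyanate, C5 carries N8, N8 is joined to C3, and C3 to its oxygen. The dinitrogen consists of N2 and N6. In both reactions C5-N8 is the new bond, while C5-C3 and N8-N6 are lost. C3-N8 rises to a double bond, and N6-N2 rises to a triple bond. The varied group stands on each side directly on C5, an atom whose bonds change: in the acyl azide next to C3, in the isocyanate next to N8.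

What is compared throughout is the electronic reaction energy at B3LYP-D3(BJ)/def2-SVP; structures are not part of the comparison: reactants and products are the gas-phase ones in both media; both reaction energies are defined alike: the difference between the separate, relaxed molecules of the two sides, with the left-hand side subtracted; a difference of 1.0 kcal/mol or less is too close to call; above that, the lower reaction energy is the more negative or less positive one.

In the gas phase, -40.8 kcal/mol is computed as the reaction energy of the 3-chlorophenyl member, -41.7 kcal/mol as that of the methoxymethyl member: a difference of 0.9 kcal/mol, too close to call.

In a conductor-like polarizable continuum model of acetonitrile the reaction energy of the 3-chlorophenyl member is -39.7 kcal/mol and that of the methoxymethyl member -42.6 kcal/mol; the two differ by 2.9 kcal/mol, with the methoxymethyl member the lower.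

Subtracting the 3-chlorophenyl member's reaction energy from the methoxymethyl member's gives the energy of a formal exchange: the methoxymethyl member's reaction forwards, the 3-chlorophenyl member's backwards.

On going from the gas phase to the conductor-like model of acetonitrile the reaction energy of the 3-chlorophenyl member shifts by +1.1 kcal/mol, the one of the methoxymethyl member by -0.9 kcal/mol; the difference reads -0.9 kcal/mol in the gas phase and -2.9 kcal/mol in the conductor-like model of acetonitrile and so changes by 2.0 kcal/mol.

From 203 reactions of this class 297 pairs were formed and counted: signs aside, the median is 0.6 kcal/mol for a reaction energy's shift and 0.4 kcal/mol for a difference's change, and 0.9 kcal/mol bounds the change in eight pairs out of ten; a lower member can be named in the gas phase in 148 pairs: in the conductor-like model of acetonitrile the same member is lower in 124, the other in none, and the call is too close in 24; this pair is one of the pairs counted for the class.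

For one more pair from the class, estimate the difference in the conductor-like model of acetonitrile by the one in the gas phase; eight times out of ten the two lie within 0.9 kcal/mol; the lower member stays the lower in 124 of 148 pairs that can be ranked; single reaction energies are shifted more, but less than twice as much: 0.6 kcal/mol against 0.4 kcal/mol in the median; what is measured is the change of medium, not the error of the continuum model.

In this pair the difference changes by 2.0 kcal/mol, outside the rule's 0.9 kcal/mol; and a ranking is possible in the conductor-like model of acetonitrile (the methoxymethyl member lower) but not in the gas phase.

How often such an estimate holds was counted on some computed cases of the class; for further cases it may hold less often.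

The gas-phase reaction energies are better taken from ωB97M-V/def2-TZVP, which on the same geometries gives -50.0 kcal/mol for the 3-chlorophenyl member and -51.2 kcal/mol for the methoxymethyl member.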